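Let us begin with what the forecaster has in front of it: the drawn structures, the list of bonds that change, the level and the medium, and the questions. No energy, no distance, no bond order from the calculation is on its board. We draw the same thing here: `C=[C:8]([O:2][NH:4]C)[C:7](N)=O>>C=[C-:8]/[O+:2]=[N:4]/C.N[CH:7]=O`.

We read the drawing. In `C=[C:8]([O:2][NH:4]C)[C:7](N)=O` the hydrogen H4 stands on N4, N4 is bonded to O2, O2 to C8, and C8 carries the amide carbon C7. The N4-H4 bond breaks, the C7-C8 bond breaks, and C7-H4 forms. What leaves is `NC=O`, and what stays is `C=[C-:8]/[O+:2]=[N:4]/C`, drawn with a negative formal charge on C8 and a positive one on O2.

Now the forecast. The forecaster pictured the hydrogen handed from N4 to C7 across a cyclic array of H4, N4, O2, C8 and C7. It reasoned that the electrons of the breaking carbon-carbon bond would be pushed onto C8. The forecaster judged that a charge-separated fragment with nothing to stabilise the vinyl anion would lie very high in the gas phase. The forecaster concluded that the saddle point should therefore look like the products. It expected the carbon-carbon bond to be stretched but the fragments not yet apart, and it expected the new bond to hydrogen to be somewhat longer than an ordinary one. The barrier should, in the forecaster's view, exceed ordinary pericyclic values and be of the order of the reaction energy itself.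

We turn to the calculation, geometry before energy. At the start of the path we have C7-C8 at 1.52 Å at the reactant end of the path and N4-H4 at 1.02 Å. For the hydrogen's landing bond the optimised saddle point has C7-H4 at 1.20 Å at the transition state, set against C7-H4 at 1.12 Å at the product end of the path. On this distance, the blind forecast of 1.35 Å for C7-H4 at the transition state came out 0.15 Å too long, which counts as a hit. The carbon-carbon separation comes next on the board: the computed structure shows C7-C8 at 2.24 Å. The forecast of 2.05 Å for C7-C8 came out 0.19 Å too short. The bond that gives the hydrogen away appears as N4-H4 at 1.65 Å.

How far have the bonds come? A word on definitions: the bond orders are of Wiberg's kind, in the IAO basis and the charges are IAO charges, at B3LYP-D3(BJ)/def2-SVP. Bond by bond, C7-H4 has covered 76% of the way to its product bond order at the transition state, and C7-C8 has covered 78% of the way to its product bond order. For the third bond, N4-H4 has covered 76% of the way to its product bond order. We also note that along the path N4-H4 and C7-H4 change together, and that the path has a single stage. Over the set, on average the three forming and breaking bonds stand at 77% of their change in bond order at the transition state. As to where the saddle point sits along the path, the blind forecast that the transition state would be late holds: the saddle point is late.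

The energies remain, and we fix the convention: what follows is electronic energy at ωB97M-V/def2-TZVP on geometries from B3LYP-D3(BJ)/def2-SVP in the gas phase wherever nothing else is named, with each barrier counted from the minimum at the reactant end of the path. Between the two ends the calculation gives a reaction energy of 79.9 kcal/mol in electronic energy between the minima at the two ends of the path at ωB97M-V/def2-TZVP//B3LYP-D3(BJ)/def2-SVP in the gas phase. For the climb we write two other functionals on the board. One yields an 87.9 kcal/mol barrier in electronic energy above the minimum at the reactant end of the path at B3LYP-D3(BJ)/def2-SVP in the gas phase. Another yields a 95.2 kcal/mol barrier in electronic energy above the minimum at the reactant end of the path at M06-2X/def2-TZVP//B3LYP-D3(BJ)/def2-SVP in the gas phase. At our reference we obtain a 94.8 kcal/mol barrier in electronic energy above the minimum at the reactant end of the path at ωB97M-V/def2-TZVP//B3LYP-D3(BJ)/def2-SVP in the gas phase. Against that number, the blind forecast of 55.0 kcal/mol for the barrier in electronic energy above the minimum at the reactant end of the path at ωB97M-V/def2-TZVP//B3LYP-D3(BJ)/def2-SVP in the gas phase came out 39.8 kcal/mol too low.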